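`[CH2:3]1[C@:1]([CH2:5]C)([CH3:8])[O:10][CH2:9][CH2:6][C@:2]1([CH2:7]CNCc1c(O)cccc1)[c:4]1c(OC)cccc1`

This molecule holds three rings: a saturated ring containing O10 and two benzene rings, none of them fused to another. One benzene ring is bonded to C2 through C4 and carries a methoxy group beside C4. The other ends the chain that leaves C2 at C7, reached through a nitrogen, and it carries a hydroxyl beside its point of attachment.

`[CH2:3]1[C@:1]([CH2:5]C)([CH3:8])[O:10][CH2:9][CH2:6][C@:2]1([CH2:7]CNCc1c(O)cccc1)[c:4]1c(OC)cccc1`

You asked what it takes for the oxygen ring to move, and the moving atoms are the ring atoms themselves, C1-C3-C2-C6-C9-O10. The motion is a tetrahydropyran ring passing out of its chair. C1 carries the ethyl group and the methyl group, while C2 carries the benzene ring and the chain. Behind both energies and geometries stands OrbMol v2 (a neural network potential). C5 on C1 is equatorial, C8 on C1 is axial, C7 on C2 is equatorial and C4 on C2 is axial in the starting chair. Whether this chair is the lower of the two was not computed.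

A forecaster fixed on C1 and C2, the two fully substituted ring carbons with only C3 between them. The forecaster reasoned that the methyl C8 and the benzene ring at C4 stood on the same ring face and pressed on each other, and that the methoxy group kept that ring from turning its face away enough to relieve the contact. Taking a plain oxygen ring as the baseline, the forecaster judged that the motion splayed C8 and C4 apart, released strain along the path and lowered both the barrier and the end point. The forecaster allowed that part of this gain was lost to new eclipsing around C3 and to contacts of the ethyl C5 and the chain C7 in the boat family, while the ring oxygen, with no hydrogens and shorter bonds, helped a little. The chain and its phenol, the forecaster thought, lay away from the ring and simply followed, probably keeping a hydrogen bond from hydroxyl to nitrogen. On these grounds the forecaster settled on a low barrier and an end point only a little above the start.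

The two minima are a chair and a boat-like form. The total pucker of the ring is 0.54 Å in the chair, 0.54 Å in the transition state and 0.74 Å in the boat-like form. Barriers start from the first minimum, in gas-phase electronic energy. The path crosses a barrier of 7.7 kcal/mol. The path was followed from a single initial conformer. For the barrier the guess stood at 7.5 kcal/mol, 0.2 kcal/mol too low. The step ends 3.9 kcal/mol above its start, leaving 3.8 kcal/mol for the reverse step. The guess for the end minus the start, 2.2 kcal/mol, ended up 1.7 kcal/mol too low. The potential stands in for ωB97M-V in def2-TZVPD. That covers the single step from this chair to its boat-like form. Other ways out of this chair, and the other chair, were not computed.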